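What moves in `C/[N:6]=[CH:4]/[CH:3]=[C:7](/c1cccnc1)[O:9][C:5](C)=O>>C[N:6](/[CH:4]=[CH:3]\[C:7](c1cccnc1)=[O:9])[C:5](C)=O`? That was the first thought on seeing these structures. Read the left side along the chain. A methyl group sits on N6, N6 is double-bonded to C4, C4 is joined to C3, C3 is double-bonded to C7, and C7 carries the pyridine ring and O9. O9 in turn carries the acetyl group through its carbon C5. Now read the right side. The acetyl carbon C5 stands on N6, beside the methyl group, and O9 is a ketone oxygen on C7. One bond forms, N6-C5, and one breaks, O9-C5. The chain redraws its double bonds to match: C7-O9 rises to a double bond and C4-C3 rises to a double bond, while N6-C4 drops to a single bond and C3-C7 drops to a single bond.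

The step drawn here, read from left to right, is a 1,5-shift of an acyl group from oxygen to nitrogen.

The forecaster reasoned that the imine nitrogen N6 was a moderate nucleophile. The forecaster judged that the chain did nothing special to prepare N6 for reaching C5. The forecaster judged the enol oxygen a reasonable leaving group, since the departing fragment would become a conjugated ketone. The forecaster thought that the pyridine ring on C7 would help O9 leave. The forecaster reasoned that a moderate nucleophile with no outside help in the gas phase should have a real barrier to cross. The forecaster pictured a single passage through C5, with C5 close to tetrahedral and both partial bonds long. The forecaster reasoned that nitrogen was the stronger donor, so the forming bond should be a little the shorter of the two. The forecaster expected the transition state to be central, lying roughly midway along the path.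

Now to the calculation. The energies share one convention: unless something else is named, an energy here is an electronic energy at ωB97M-V/def2-TZVP on geometries from B3LYP-D3(BJ)/def2-SVP in the gas phase, and a barrier is counted from the reactant at its lowest located minimum. Take the two ends of the step. Between them the calculation has a reaction energy of -9.9 kcal/mol in electronic energy between the separate, relaxed molecules of the two sides at ωB97M-V/def2-TZVP//B3LYP-D3(BJ)/def2-SVP in the gas phase. The height of the climb is the next question.

On the geometries optimised at B3LYP-D3(BJ)/def2-SVP, the saddle point's and those of the minima on both sides, the barrier in electronic energy above the reactant at its lowest located minimum in the gas phase comes to 7.2 kcal/mol at B3LYP-D3(BJ)/def2-SVP, 10.7 kcal/mol at B3LYP/6-31G(d), 9.7 kcal/mol at M06-2X/6-311+G(d,p), 9.5 kcal/mol at ωB97X-D/6-311+G(d,p) and 10.1 kcal/mol at ωB97M-V/def2-TZVP. The blind forecast of 28.0 kcal/mol for the barrier in electronic energy above the reactant at its lowest located minimum at ωB97M-V/def2-TZVP//B3LYP-D3(BJ)/def2-SVP in the gas phase was 17.9 kcal/mol too high.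

What does the structure at the top of that climb look like? Start with the bond that has to go. The optimised structures give an O9-C5 distance of 1.38 Å at the reactant end of the path and an O9-C5 distance of 1.55 Å at the transition state. The forecast of 1.95 Å for O9-C5 was 0.40 Å too long. Then comes the new bond, where the saddle point has an N6-C5 distance of 1.86 Å. The forecast of 1.85 Å for N6-C5 was 0.01 Å too short, which counts as a hit. The guess that the forming bond would be the shorter of the two does not hold: at the saddle point N6-C5 is longer than O9-C5. The path ends with an N6-C5 distance of 1.41 Å at the product end of the path.

Distances tell one part of the story, and bond orders tell another. The bond orders are of Wiberg's kind, in the IAO basis and the charges are IAO charges, at B3LYP-D3(BJ)/def2-SVP. The saddle point carries a bond order of 0.45 for N6-C5 at the transition state and a bond order of 0.69 for O9-C5. Along the chain, the same structure has a bond order of 1.24 for C4-C3 and a bond order of 1.20 for C7-O9, with a bond order of 1.65 for N6-C4 and a bond order of 1.49 for C3-C7 beside them.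

Three atoms sit at the centre of the move, so their charges are worth reading in pairs. The calculation places N6 with a charge of -0.27 e at the reactant end of the path and N6 with a charge of -0.18 e at the transition state. For the leaving oxygen it has O9 with a charge of -0.33 e at the reactant end of the path and O9 with a charge of -0.37 e at the transition state. The acetyl carbon appears as C5 with a charge of 0.54 e at the reactant end of the path and C5 with a charge of 0.51 e at the transition state.

How far along the path is the saddle point? N6-C5 has covered 40% of the way to its product bond order, and O9-C5 has covered 30% of the way to its product bond order. On average the two forming and breaking bonds stand at 35% of their change in bond order. As for where the saddle point stands, the blind forecast that the transition state would be central does not hold: the saddle point is early.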